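`C[c:3]1o[cH:6][c:5](N)[c:1]1N`

One bond has to be made in this step, C3-C6, and none is broken. The reactant `C[c:3]1o[cH:6][c:5](N)[c:1]1N` is a five-membered ring of four carbons and one oxygen. C3 carries the methyl group and C6 a hydrogen, and these are the two carbons bonded to the ring oxygen. C1 and C5 each carry an amino group. C3 and C6 already share the oxygen as a neighbour, so the new bond C3-C6 closes a three-membered ring of C3, C6 and the oxygen. The same bond closes a four-membered carbon ring of C3, C1, C5 and C6. The product `C[C@@:3]12O[C@@H:6]1[C:5](N)=[C:1]2N` is therefore bicyclic, with C3-C6 common to both rings. The double bonds are redrawn as well. C3-C1 drops to a single bond, C5-C6 drops to a single bond, and C1-C5 rises to a double bond, which leaves both amino groups on the one remaining double bond.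

The saddle point and the minima on both sides of it were optimised at B3LYP-D3(BJ)/def2-SVP, and every other level named below is a single point on those structures. Two questions are open. How high is the barrier for closing two small rings out of one five-membered ring? How much does that number differ between the levels applied to this saddle point?

On the convention for the energies, what follows is electronic energy at B3LYP-D3(BJ)/def2-SVP in the gas phase wherever nothing else is named, with each barrier counted from the minimum at the reactant end of the path. For the barrier, keeping the structures of the saddle point and of the minima on both sides as B3LYP-D3(BJ)/def2-SVP gave them, the barrier in electronic energy above the minimum at the reactant end of the path in the gas phase is 92.5 kcal/mol at B3LYP-D3(BJ)/def2-SVP, 92.1 kcal/mol at B3LYP/def2-SVP and 91.6 kcal/mol at M06-2X/def2-TZVP.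

The reaction energies belong to the same set of structures. The geometry's own level yields a reaction energy in electronic energy between the minima at the two ends of the path at B3LYP-D3(BJ)/def2-SVP in the gas phase that comes to 61.0 kcal/mol. With the dispersion term left out, the calculation finds a reaction energy in electronic energy between the minima at the two ends of the path at B3LYP/def2-SVP//B3LYP-D3(BJ)/def2-SVP in the gas phase that comes to 60.2 kcal/mol. The remaining level returns a reaction energy in electronic energy between the minima at the two ends of the path at M06-2X/def2-TZVP//B3LYP-D3(BJ)/def2-SVP in the gas phase that comes to 56.9 kcal/mol.

The shifts of the barrier against the geometry's own level come next, in the same order of levels. As for the dispersion term, at B3LYP-D3(BJ)/def2-SVP, in electronic energy, the D3(BJ) dispersion term moves the barrier, counted from the minimum at the reactant end of the path, by 0.5 kcal/mol, which counts as about the same. As for the other level, set against B3LYP-D3(BJ)/def2-SVP, M06-2X/def2-TZVP//B3LYP-D3(BJ)/def2-SVP moves the barrier, counted from the minimum at the reactant end of the path, by 0.9 kcal/mol, which counts as about the same, both in electronic energy in the gas phase.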